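All the forecaster had to go on were the drawn structures, the list of bonds that change, and the names of the method and the medium; it saw no number from the calculation. The step it looked at is this one: `C[S:2]Cc1ccoc1.C/C=C/[CH2:1][Cl:3]>>C/C=C/[CH2:1][S@@+:2](C)Cc1ccoc1.[Cl-:3]`. The step drawn here, read from left to right, is a bimolecular alkylation of a sulfide by an alkyl halide to a sulfonium salt. Partner A is `C[S:2]Cc1ccoc1`, which bears S2, and partner B is `C/C=C/[CH2:1][Cl:3]`, which bears C1 and Cl3.

Start with what the drawing alone tells a chemist. In partner A, S2 holds two carbon groups: a methyl group and a methylene that leads to a furan ring. That ring has five atoms, one of them oxygen. In partner B, C1 is a methylene end that carries Cl3 and stands beside a trans double bond, and a methyl group closes the chain at its far end. On the product side, S2 holds three carbon groups and a positive charge, and Cl3 stands alone as a chloride anion. S2-C1 forms and C1-Cl3 breaks in the same step, and no other bond in either molecule changes. Two neutral molecules go in, and a cation and an anion come out.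

The forecaster reasoned that S2 would attack C1 from the side opposite Cl3. It thought the double bond beside C1 would lower the barrier compared with a simple primary chloride. The forecaster thought the methyl group at the far end of that double bond would help a little more. The forecaster judged the sulfur to be a soft and competent nucleophile. The forecaster argued that the furan ring would not pull strongly on the sulfur. The forecaster reasoned that sulfur forms long bonds, so S2-C1 should come out longer than C1-Cl3 at the transition state. The forecaster reasoned that positive character developing at C1 should be shared with the double bond, and that this would draw the transition state toward a central geometry. The forecaster concluded with one figure for the barrier and one length for each of the two bonds, and it expected a central transition state.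

Now to the calculation, starting with the geometry. The saddle point between the two sides has a single imaginary frequency of 206i cm-1. The motion along that mode is divided: S2-C1 makes up 47% of the stretching of the two forming and breaking bonds in the imaginary mode, and C1-Cl3 makes up 53% of the stretching of the two forming and breaking bonds in the imaginary mode.

Take the bond being made. The optimised structure has S2-C1 measuring 2.72 Å at the transition state, and the path ends with S2-C1 measuring 1.86 Å at the product end of the path. The blind forecast of 2.45 Å for S2-C1 at the transition state was 0.27 Å too short.

Then the bond being broken. The path opens with C1-Cl3 measuring 1.86 Å at the reactant end of the path, and the saddle point has C1-Cl3 measuring 2.52 Å at the transition state. The forecast of 2.35 Å for C1-Cl3 was 0.17 Å too short.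

Lengths alone leave open how far each bond has come. By bond order is meant the Wiberg bond order in the IAO basis, by charge the IAO charge, at B3LYP-D3(BJ)/ma-def2-SVP (with p functions on hydrogen). The saddle point carries an S2-C1 bond order of 0.24 at the transition state and a C1-Cl3 bond order of 0.32. S2-C1 has made 26% of its change in bond order, and C1-Cl3 has made 65% of its change in bond order. The two forming and breaking bonds have made 46% of their change in bond order on average. On the look of the saddle point: the blind forecast that the transition state would be central holds: the transition state is central. Along the path the bonds change in one stage, and along the path S2-C1 lags behind C1-Cl3.

Charge is the next thing to read. On the sulfur the optimised structures put 0.03 e on S2 at the reactant end of the path, then 0.20 e on S2 at the transition state. On the atom that departs they put -0.21 e on Cl3 at the reactant end of the path, then -0.72 e on Cl3 at the transition state. Counted by molecule, partner A has given up 0.22 e of charge at the transition state, and partner B has taken up 0.22 e of charge at the transition state.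

A look at the orbitals comes next. Partner A offers the HOMO of partner A at -6.3 eV at B3LYP-D3(BJ)/ma-def2-SVP (with p functions on hydrogen), and partner B offers the LUMO of partner B at -0.8 eV at B3LYP-D3(BJ)/ma-def2-SVP (with p functions on hydrogen). Across the pair, the gap from the HOMO of partner B to the LUMO of partner A at B3LYP-D3(BJ)/ma-def2-SVP (with p functions on hydrogen), 6.9 eV, is larger than the gap from the HOMO of partner A to the LUMO of partner B at B3LYP-D3(BJ)/ma-def2-SVP (with p functions on hydrogen), 5.5 eV.

That leaves the energies. Unless something else is named, an energy here is an electronic energy with zero-point energy at ωB97M-V/def2-TZVP on geometries from B3LYP-D3(BJ)/ma-def2-SVP (with p functions on hydrogen) in a conductor-like polarizable continuum model of acetonitrile, and a barrier is counted from the separated molecules; the geometries were optimised in that medium too. The step as a whole has a reaction energy of 0.0 kcal/mol in electronic energy with zero-point energy between the separate, relaxed molecules of the two sides at ωB97M-V/def2-TZVP//B3LYP-D3(BJ)/ma-def2-SVP (with p functions on hydrogen) in a conductor-like polarizable continuum model of acetonitrile.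

What does it cost to bring the two partners into shape for the reaction? The electronic distortion energy of partner B at B3LYP-D3(BJ)/ma-def2-SVP (with p functions on hydrogen) in a conductor-like polarizable continuum model of acetonitrile, 13.9 kcal/mol, is larger than that of partner A, 0.1 kcal/mol. Once in shape, the partners meet with an electronic interaction energy of -9.2 kcal/mol between the two distorted partners at the transition state at B3LYP-D3(BJ)/ma-def2-SVP (with p functions on hydrogen) in a conductor-like polarizable continuum model of acetonitrile. The 0.1 kcal/mol of electronic energy to distort partner A, the 13.9 kcal/mol of electronic energy to distort partner B and the electronic interaction energy of -9.2 kcal/mol between them add up to the barrier of 4.8 kcal/mol in electronic energy above the separated molecules at B3LYP-D3(BJ)/ma-def2-SVP (with p functions on hydrogen) in a conductor-like polarizable continuum model of acetonitrile.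

The main figure for the climb is a barrier in electronic energy with zero-point energy above the separated molecules at ωB97M-V/def2-TZVP//B3LYP-D3(BJ)/ma-def2-SVP (with p functions on hydrogen) in a conductor-like polarizable continuum model of acetonitrile that comes to 16.5 kcal/mol. The blind forecast of 22.0 kcal/mol for the barrier in electronic energy with zero-point energy above the separated molecules at ωB97M-V/def2-TZVP//B3LYP-D3(BJ)/ma-def2-SVP (with p functions on hydrogen) in a conductor-like polarizable continuum model of acetonitrile was 5.5 kcal/mol too high.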